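The step on the page is `C=[C:2]([O:4]O)[CH2:7][C:3](N)=O>>C=[C:2]=[CH2:7].N[C:3](=O)[O:4]O`. The forecaster thought of a tight four-center fragmentation on first sight. Reading the drawing atom by atom, C2 carries the peroxide oxygen O4 and a double bond to a terminal methylene. C7 is the methylene between C2 and the amide carbon C3. Across the arrow, C3-O4 forms, C7-C3 and C2-O4 break, and C7-C2 rises to a double bond. That leaves an allene and a second fragment in which the amide carbon carries the peroxide oxygen. The reacting atoms C2, O4, C3 and C7 form a ring of four atoms at the transition state.

The forecaster reasoned that a ring of only four heavy atoms would be tight and would give poor overlap for reorganising these bonds at once. It reasoned that the step would be expensive on that count alone. The forecaster thought the inner peroxide oxygen a reasonable nucleophile and the amide carbonyl carbon electrophilic. Some donor-acceptor character in the forming bond should soften the cost somewhat. The forecaster mistook the new carbon-oxygen bond, an ordinary acyl-oxygen bond, for a weak one, and judged that an allene product and this bond would give the step no strong drive. It concluded that the barrier should fall in the range of thermal four-center rearrangements.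

The geometry was argued from the same tight ring. The forecaster pictured both partial carbon-oxygen bonds as moderately long at once. C2-O4 should be clearly stretched from a normal single bond. C3-O4 was expected to be slightly longer than the breaking bond because attack at the carbonyl carbon would trail the departure of the vinyl carbon. The forecaster concluded that a step with so little pull would have a central transition state.

Now the calculation. The path has a single stage, and the motion across the top is marked by a single imaginary frequency of 630i cm-1. The first question is the height of the climb, and here barriers are counted from the minimum at the reactant end of the path; unless something else is named they are given in electronic energy, in the gas phase, at ωB97M-V/def2-TZVP//B3LYP-D3(BJ)/def2-SVP. The balance of the whole step comes to a reaction energy of 21.9 kcal/mol in electronic energy between the minima at the two ends of the path at ωB97M-V/def2-TZVP//B3LYP-D3(BJ)/def2-SVP in the gas phase. For the climb itself, the calculation gives a barrier in electronic energy above the minimum at the reactant end of the path at ωB97M-V/def2-TZVP//B3LYP-D3(BJ)/def2-SVP in the gas phase that comes to 79.5 kcal/mol. The blind forecast of 47.0 kcal/mol for the barrier in electronic energy above the minimum at the reactant end of the path at ωB97M-V/def2-TZVP//B3LYP-D3(BJ)/def2-SVP in the gas phase came out 32.5 kcal/mol too low.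

Next come the bonds, beginning with the carbon-oxygen bond that goes. The optimised path has C2-O4 measuring 1.38 Å at the reactant end of the path and C2-O4 measuring 1.89 Å at the transition state. The forecast of 1.95 Å for C2-O4 came out 0.06 Å too long, which counts as a hit. The new carbon-oxygen bond comes next, with C3-O4 measuring 1.63 Å. On this bond, the forecast of 2.05 Å for C3-O4 came out 0.42 Å too long. Its finished form has C3-O4 measuring 1.36 Å at the product end of the path. The carbon-carbon bond that goes was left without a figure, and the computed path has C7-C3 measuring 1.53 Å at the reactant end of the path and C7-C3 measuring 2.06 Å at the transition state.

The charges are IAO charges and the bond orders are of Wiberg's kind, in the IAO basis, at B3LYP-D3(BJ)/def2-SVP. Charges on the two carbons of the new allene link are worth a look, atom by atom. The methylene carbon shows C7 with a charge of -0.31 e at the reactant end of the path and C7 with a charge of -0.42 e at the transition state. The carbon that carried the peroxide group shows C2 with a charge of 0.21 e at the reactant end of the path and C2 with a charge of 0.19 e at the transition state.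

A chemist wants to see how the motion over the top is shared out among the bonds. Here of the stretching of the three forming and breaking bonds in the imaginary mode, C3-O4 makes up 17%; of the stretching of the three forming and breaking bonds in the imaginary mode, C7-C3 makes up 50%; of the stretching of the three forming and breaking bonds in the imaginary mode, C2-O4 makes up 32%. Along the path C3-O4 and C7-C3 change together.

Bond orders give the state of each link at the top of the climb. The new carbon-oxygen link stands at a C3-O4 bond order of 0.60 at the transition state, and the allene link at a C7-C2 bond order of 1.38. The bond order of C7-C3 at the transition state, 0.38, and that of C2-O4, 0.37, are about the same. Bond by bond, C3-O4 has covered 59% of the way to its product bond order at the transition state; C7-C3 has covered 60% of the way to its product bond order; C2-O4 has covered 63% of the way to its product bond order. The three forming and breaking bonds have made 60% of their change in bond order on average. As to where the saddle point sits on the path, the blind forecast that the transition state would be central does not hold: the saddle point is late.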